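On a drawing like this I start with what sits on the reacting atoms. The reaction is `Fc1ccc([N:4]=[N+:9]=[N-:1])cc1.c1coc([C:6]#[CH:7])n1>>Fc1ccc(-[n:4]2[n:9][n:1][c:6](-c3ncco3)[cH:7]2)cc1`. On the left, the azide is a row of three nitrogens, N4, N9 and N1. N4 carries the fluorophenyl ring, with the fluorine across the ring from it; N9 bears the formal plus charge; N1 is the bare end nitrogen and bears the formal minus charge. The alkyne has two carbons joined by a triple bond, C6 and C7. C6 carries the oxazole ring, attached through the ring carbon that lies between the ring oxygen and the ring nitrogen; C7 is the end carbon and carries only a hydrogen.

The step drawn here, read from left to right, is a 1,3-dipolar cycloaddition of an azide to an alkyne. Two new bonds are drawn, N4-C7 and N1-C6. They close a ring through N4, N9, N1, C6 and C7. In that ring the fluorophenyl ring stays on N4, the oxazole stays on C6, and C7 keeps its hydrogen, with C7 between N4 and C6. N1 ends up next to the carbon with the oxazole, and N9 stays between N4 and N1. The bond C7-C6 is drawn triple on the left and lies in the ring on the right. The fluorine and the oxazole ring are untouched by the drawn changes.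

Now to the numbers. Unless something else is named, barriers are counted from the complex of the two partners and given in electronic energy, in the gas phase, at B3LYP-D3(BJ)/def2-SVP. By bond order is meant the Wiberg bond order in the IAO basis.

The atoms to watch are N4 and C7 on one side, N1 and C6 on the other. 4% into the stretch of the path in which the bonds change, the electronic energy at B3LYP-D3(BJ)/def2-SVP in the gas phase stands at 16.0 kcal/mol above the complex of the two partners; N4-C7 is 2.41 Å long (bond order 0.09), N1-C6 is 2.57 Å long (0.07).

Where does the transition state lie? The transition state comes at 31% of the stretch of the path in which the bonds change. Judged by how far the bond changes have come at the transition state, 22% on average (under 40% early, over 60% late), the transition state is early; the per cent of the stretch says where it lies on the way, which is another measure.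

How high is that pass? The calculation comes out with a barrier of 21.3 kcal/mol at B3LYP-D3(BJ)/def2-SVP in the gas phase, in electronic energy, above the complex of the two partners. Next to it stands a barrier of 24.2 kcal/mol at ωB97M-V/def2-TZVP//B3LYP-D3(BJ)/def2-SVP in the gas phase, in electronic energy, above the complex of the two partners.

Do N4-C7 and N1-C6 change together, or one after the other? Along the path N4-C7 and N1-C6 change together. N4-C7 and N1-C6 are about equally far along at the transition state. The path has a single stage.

Back to the atom pairs N4 and C7, N1 and C6. 76% into the stretch of the path in which the bonds change, the electronic energy at B3LYP-D3(BJ)/def2-SVP in the gas phase stands at 15.1 kcal/mol below the complex of the two partners; N4-C7 is 1.66 Å long (bond order 0.93), N1-C6 is 1.69 Å long (0.94). From the point at 76% of that stretch the energy has 52.0 kcal/mol yet to fall to the minimum at the product end of the path. The step comes out with a -67.1 kcal/mol reaction energy at B3LYP-D3(BJ)/def2-SVP in the gas phase, in electronic energy, between the minima at the two ends of the path.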